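`COc1ccccc1[CH2:3][CH2:4][S@@:6](C)=[O:7]>>COc1ccccc1[CH:3]=[CH2:4].C[S:6][OH:7]`

`C[Si](C)(C)O[CH2:3][CH2:4][S@@:6](C)=[O:7]>>C[S:6][OH:7].C[Si](C)(C)O[CH:3]=[CH2:4]`

As drawn, from left to right, either reaction is a sulfoxide syn elimination.

In both reactions the reacting atoms are the same: S6 carries a methyl group and the oxygen O7, and it is bonded to the methylene carbon C4, which is bonded in turn to C3, the carbon that bears the hydrogen H3. One new bond forms, H3-O7. Two bonds break, H3-C3 and C4-S6. C3-C4, a single bond in each reactant, rises to a double bond in each alkene product, and S6-O7 drops from a double bond to a single bond. The one group that is changed sits directly on C3, an atom that loses its bond to H3. In the 2-methoxyphenyl member this group is a benzene ring bonded to C3 through a ring carbon, with a methoxy group on the neighbouring ring carbon. In the trimethylsiloxy member it is an oxygen bonded to C3, and that oxygen carries a silicon atom with three methyl groups. The 2-methoxyphenyl member gives a styrene in which C3 and C4 are the alkene carbons. The trimethylsiloxy member gives a vinyl ether, with the trimethylsiloxy group on C3. Each member also gives methanesulfenic acid, in which S6 carries the methyl group and O7, and O7 carries the former H3.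

The barriers are given at B3LYP-D3(BJ)/def2-SVP, in the gas phase, all of them; which barrier is the lower is said only for gaps over 1.0 kcal/mol; either member's barrier starts from the reactant at its lowest located minimum; both kinds of energy are computed on one set of geometries, optimised at B3LYP-D3(BJ)/def2-SVP, with the harmonic frequencies from there; the free energies are for 298.15 K, each molecule taken as an ideal gas at 1 atm. The 2-methoxyphenyl member comes to a barrier of 25.2 kcal/mol in electronic energy, the trimethylsiloxy member to one of 27.3 kcal/mol; between the two lies a gap of 2.1 kcal/mol, the 2-methoxyphenyl member being the lower. In free energy the barrier is 20.8 kcal/mol for the 2-methoxyphenyl member and 22.5 kcal/mol for the trimethylsiloxy member: the 2-methoxyphenyl member has the lower barrier, by 1.7 kcal/mol. Between electronic energy and free energy the two barriers move by -4.4 kcal/mol (the 2-methoxyphenyl member) and -4.8 kcal/mol (the trimethylsiloxy member); with its sign, as the trimethylsiloxy member's barrier less the 2-methoxyphenyl member's, the gap reads +2.1 kcal/mol and then +1.7 kcal/mol: a move of 0.4 kcal/mol. Among 71 counted pairs that 85 reactions of the class form, 4.3 kcal/mol is the median size of a barrier's move and 0.6 kcal/mol that of a gap's; eight of ten gaps move by 1.4 kcal/mol or less; of the 41 pairs with a called gap in electronic energy the order is the same in free energy for 33, the other way round for none and too close to call for 8; the class's count takes in this pair too. Where a further pair of the class comes in, take the gap in electronic energy as the estimate of the gap in free energy, usually to within 1.4 kcal/mol; the barriers themselves move at least twice as far: 4.3 kcal/mol in the median against 0.6 kcal/mol; what is counted is what the change of the kind of energy does to a pair's gap, not the error of the harmonic treatment. With 0.4 kcal/mol, the move of this pair's gap lies within the allowance of 1.4 kcal/mol; the pair's order holds: the 2-methoxyphenyl member has the lower barrier in electronic energy and in free energy.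

How often such an estimate holds was counted on some computed cases of the class; for further cases it may hold less often.

With the geometries unchanged, a better level, ωB97M-V/def2-TZVP, gives electronic barriers of 36.6 kcal/mol for the 2-methoxyphenyl member and 40.1 kcal/mol for the trimethylsiloxy member.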